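`CC(C)(C)O[C@:1]1(C)[CH:6]=[CH:7][C:2]1=O`

How high is the barrier of this four-membered ring opening, and how does the number change with its starting point and its level of theory? In the drawn reactant, C1 carries a tert-butoxy group and a methyl group, and it sits between the carbonyl carbon C2 and the alkene carbon C6. The step to examine is `CC(C)(C)O[C@:1]1(C)[CH:6]=[CH:7][C:2]1=O>>CC(C)(C)O/[C:1](C)=[CH:6]\[CH:7]=[C:2]=O`. The step drawn here, read from left to right, is an electrocyclic ring opening of a cyclobutenone to a vinylketene. As drawn, C2-C1 breaks, C6-C1 rises to a double bond, C2-C7 rises to a double bond and C7-C6 drops to a single bond.

From these structures the forecaster mistakenly reasoned that the tert-butoxy group would rotate outward as the ring opened, though the drawn Z product requires it to rotate inward. Assuming outward rotation, the forecaster reasoned that the oxygen lone pair would then feed into the antibonding orbital of the breaking bond. That should leave the barrier below that of an unsubstituted cyclobutenone. The forecaster thought that a strong sigma bond would still have to be largely broken before the new pi bonds formed. The forecaster reasoned that the energy released by opening the ring would be offset by a ketone becoming a ketene, an intrinsically less stable carbonyl type. It expected the conjugated tert-butoxy group of the product to recover some stability. It concluded that the opening would be mildly uphill.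

Any answer starts from a convention: unless something else is named, an energy here is an electronic energy at ωB97M-V/def2-TZVP on geometries from B3LYP-D3(BJ)/def2-SVP in the gas phase, and a barrier is counted from the reactant at its lowest located minimum. The calculation finds a barrier of 35.4 kcal/mol in electronic energy above the reactant at its lowest located minimum at ωB97M-V/def2-TZVP//B3LYP-D3(BJ)/def2-SVP in the gas phase. The blind forecast of 27.0 kcal/mol for the barrier in electronic energy above the reactant at its lowest located minimum at ωB97M-V/def2-TZVP//B3LYP-D3(BJ)/def2-SVP in the gas phase came out 8.4 kcal/mol too low.

A second starting point gives a barrier of 33.4 kcal/mol in electronic energy above the minimum at the reactant end of the path at ωB97M-V/def2-TZVP//B3LYP-D3(BJ)/def2-SVP in the gas phase.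

Now the same geometries at other levels. On the geometries optimised at B3LYP-D3(BJ)/def2-SVP, the saddle point's and those of the minima on both sides, the barrier in electronic energy above the reactant at its lowest located minimum in the gas phase comes to 32.5 kcal/mol at B3LYP-D3(BJ)/def2-SVP, 32.5 kcal/mol at B3LYP-D3(BJ)/6-31G(d), 35.6 kcal/mol at M06-2X/6-31G(d), 34.1 kcal/mol at M06-2X/def2-TZVP and 35.4 kcal/mol at ωB97M-V/def2-TZVP. Set against the geometry's own level, going from B3LYP-D3(BJ)/def2-SVP to B3LYP-D3(BJ)/6-31G(d)//B3LYP-D3(BJ)/def2-SVP, in electronic energy in the gas phase, moves the barrier, counted from the reactant at its lowest located minimum, by 0.0 kcal/mol, which counts as about the same. The two remaining comparisons come next: going from B3LYP-D3(BJ)/def2-SVP to M06-2X/6-31G(d)//B3LYP-D3(BJ)/def2-SVP, in electronic energy in the gas phase, raises the barrier, counted from the reactant at its lowest located minimum, by 3.1 kcal/mol, and going from B3LYP-D3(BJ)/def2-SVP to M06-2X/def2-TZVP//B3LYP-D3(BJ)/def2-SVP, in electronic energy in the gas phase, raises the barrier, counted from the reactant at its lowest located minimum, by 1.6 kcal/mol.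

The step leads on to the vinylketene. The path ends with a -10.3 kcal/mol reaction energy in electronic energy between the minima at the two ends of the path at ωB97M-V/def2-TZVP//B3LYP-D3(BJ)/def2-SVP in the gas phase. The same path also has a -15.2 kcal/mol reaction energy in electronic energy between the minima at the two ends of the path at B3LYP-D3(BJ)/def2-SVP in the gas phase. The two sides show a -8.3 kcal/mol reaction energy in electronic energy between the separate, relaxed molecules of the two sides at ωB97M-V/def2-TZVP//B3LYP-D3(BJ)/def2-SVP in the gas phase. The blind forecast of 5.0 kcal/mol for the reaction energy in electronic energy between the separate, relaxed molecules of the two sides at ωB97M-V/def2-TZVP//B3LYP-D3(BJ)/def2-SVP in the gas phase came out 13.3 kcal/mol too high.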